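Which bonds change in the step `C1O[C@@H:8]2[CH2:3][CH2:6][C@H:2]12>>C(O[CH:8]=[CH2:3])[CH:2]=[CH2:6]`, how far is its barrier corrected, and what margin belongs to a further step of its class? At the saddle point the reacting atoms C2, C6, C3 and C8 form a ring of four atoms. In this step two carbon-carbon bonds break and two carbon-carbon single bonds become double bonds; the steps of its class, steps that start from one molecule, taken from two public data sets and computed anew, all share this pattern of bonds between the same elements. Of a structure only the changing bonds, and which of them have an atom in common, decide on membership; 10 non-hydrogen atoms is the largest member's size. The reactant is a bicyclic ether of five carbons and one oxygen, built from two four-membered rings that have C8 and C2 in common. One ring is all carbon: C8, C3, C6 and C2. The other runs from C8 through the oxygen and an unlabelled methylene carbon to C2. C3 and C6 are methylene carbons bonded to each other. C8 bears the oxygen and one hydrogen, C2 bears the unlabelled methylene carbon and one hydrogen, and both are stereocentres as drawn. C6-C3 breaks, and the all-carbon ring opens there. C8-C2 breaks, and that is the bond the two rings share. C6-C2 rises to a double bond, and C3-C8 rises to a double bond. The product is allyl vinyl ether, an open chain with no ring and no stereocentre. Its new vinyl group has C8 on the oxygen with C3 as the terminal methylene, and its new allyl group has C2 on the unlabelled methylene carbon with C6 as the terminal methylene. B3LYP-D3(BJ)/def2-SVP, gas phase, for energies, geometries and harmonic frequencies alike; in this class one molecule passes through the saddle point, and both barriers count from the minimum at the reactant end of the path. No vibration is ever at rest; what all of them keep at absolute zero is the zero-point energy, and its change enters the barrier. This step's barrier goes from 77.6 kcal/mol in electronic energy to 74.0 kcal/mol with zero-point energy: by -3.6 kcal/mol. 63 steps of the class are counted: their median correction is -3.1 kcal/mol, and four of five run from -4.4 kcal/mol to -2.0 kcal/mol; this step's correction lies inside that range. With only the electronic barrier of a further step in hand: take off 3.1 kcal/mol, keep 1.3 kcal/mol as margin; at least four of five counted steps lay inside. On this step the rule predicts 74.5 kcal/mol, the calculation finds 74.0 kcal/mol, 0.5 kcal/mol away, inside the margin.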